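Student: How high is the barrier for `C[C:6]#[N+:3][O-:2].O=C1C=C(F)C(=O)[CH:7]=[CH:1]1>>C[C:6]1=[N:3][O:2][C@H:7]2C(=O)C(F)=CC(=O)[C@@H:1]12`, and how much does the number depend on the level at which it is evaluated?

Tutor: Look at the bonds that have to be made. C6-C1 forms and O2-C7 forms, and nothing is marked as breaking. C6 is the carbon of `C[C:6]#[N+:3][O-:2]` that carries the methyl group, and O2 is the oxygen at the other end of the same three-atom unit, bonded to N3. C1 and C7 are the two ring carbons of `O=C1[CH:1]=[CH:7]C(=O)C(F)=C1` that each bear a hydrogen and share a double bond; the fluorine stands on the other double bond of that ring, which stays as drawn. In the product `C[C:6]1=[N:3][O:2][C@H:7]2C(=O)C(F)=CC(=O)[C@@H:1]12` C6-N3 drops to a double bond and C1-C7 drops to a single bond.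

At the saddle point the reacting atoms C6, N3, O2, C7 and C1 form a ring of five atoms. Its geometry, and the geometries of the minima on both sides, were optimised at B3LYP-D3(BJ)/def2-SVP; all other levels are energy evaluations on these same structures.

Now the energies need a convention: energies are given in electronic energy at B3LYP-D3(BJ)/def2-SVP in the gas phase, unless something else is named, and a barrier is counted from the separated molecules. For the geometry's own level the calculation finds a barrier in electronic energy above the separated molecules at B3LYP-D3(BJ)/def2-SVP in the gas phase that comes to 2.7 kcal/mol. The accompanying balance of the step is a reaction energy in electronic energy between the separate, relaxed molecules of the two sides at B3LYP-D3(BJ)/def2-SVP in the gas phase that comes to -34.8 kcal/mol.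

What does each other level make of this saddle point? Take the ones with related names in turn. With another basis set on the same structures, in electronic energy in the gas phase, the change from B3LYP-D3(BJ)/def2-SVP to B3LYP-D3(BJ)/def2-TZVP//B3LYP-D3(BJ)/def2-SVP raises the barrier, counted from the separated molecules, by 3.4 kcal/mol. The result there is a barrier in electronic energy above the separated molecules at B3LYP-D3(BJ)/def2-TZVP//B3LYP-D3(BJ)/def2-SVP in the gas phase that comes to 6.1 kcal/mol, beside a reaction energy in electronic energy between the separate, relaxed molecules of the two sides at B3LYP-D3(BJ)/def2-TZVP//B3LYP-D3(BJ)/def2-SVP in the gas phase that comes to -30.7 kcal/mol.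

Next comes the level whose name lacks the correction term, where in electronic energy in the gas phase, the change from B3LYP-D3(BJ)/def2-SVP to B3LYP/6-31G(d)//B3LYP-D3(BJ)/def2-SVP raises the barrier, counted from the separated molecules, by 6.8 kcal/mol. The climb comes out as a barrier in electronic energy above the separated molecules at B3LYP/6-31G(d)//B3LYP-D3(BJ)/def2-SVP in the gas phase that comes to 9.5 kcal/mol.

Then the levels with a different first name. For one of them, in electronic energy in the gas phase, the change from B3LYP-D3(BJ)/def2-SVP to PBE0-D3(BJ)/def2-SVP//B3LYP-D3(BJ)/def2-SVP moves the barrier, counted from the separated molecules, by 0.6 kcal/mol, which counts as about the same. For the remaining one, in electronic energy in the gas phase, the change from B3LYP-D3(BJ)/def2-SVP to M06-2X/6-31G(d)//B3LYP-D3(BJ)/def2-SVP raises the barrier, counted from the separated molecules, by 3.9 kcal/mol. Its reading of the step is a barrier in electronic energy above the separated molecules at M06-2X/6-31G(d)//B3LYP-D3(BJ)/def2-SVP in the gas phase that comes to 6.6 kcal/mol. Outside that comparison, ωB97M-V/def2-TZVP, which benchmarks usually find more accurate, gives this step a reaction energy of -41.9 kcal/mol on the same geometries. ωB97M-V/def2-TZVP also gives this step a barrier of 7.6 kcal/mol, though it may overshoot there.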